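Let us read the structures before anything else. Here is the parent reaction as drawn: `[CH:5]#[N+:4][O-:2].O=C1C=CC(=O)N1C[CH:1]=[CH2:3]>>O=C1C=CC(=O)N1C[C@@H:1]1[O:2][N:4]=[CH:5][CH2:3]1`. The nitrile oxide `[CH:5]#[N+:4][O-:2]` carries a hydrogen on C5, the atom that forms the bond to C3. In the alkene partner `[CH2:3]=[CH:1]CN1C(=O)C=CC1=O`, C3 is the terminal methylene end of the double bond. C1 is the internal carbon, and a methylene group links it to the nitrogen of the ring. Two bonds form, C5-C3 and O2-C1, the C3-C1 double bond drops to a single bond, and the N4-C5 triple bond drops to a double bond. The product as drawn has a five-membered ring of C1, O2, N4, C5 and C3.

Now we change one group. In `[O-:2][N+:4]#[C:5]C(F)(F)F` a trifluoromethyl group stands in place of that hydrogen. The change sits directly on C5, an atom of the new ring, and the alkene partner stays as it was.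

The forecaster reasoned that the trifluoromethyl group would pull down the unoccupied orbital of the dipole. It reasoned that the occupied orbital of the alkene should donate into that vacant orbital, and that a lower vacant orbital would strengthen the interaction. The hydrogen member would have no such activation. The forecaster expected the trifluoromethyl member to have the lower barrier. It expected the gap to be moderated, since the alkene would not be a strongly electron-rich partner.

Now the energies: the setting, unless another is named: electronic energy, ωB97M-V/def2-TZVP//B3LYP-D3(BJ)/def2-SVP, the gas phase, with a barrier measured from the separated molecules. The blind forecast that the trifluoromethyl member would have the lower barrier holds: the barrier in electronic energy above the separated molecules at ωB97M-V/def2-TZVP//B3LYP-D3(BJ)/def2-SVP in the gas phase for the hydrogen member, 12.4 kcal/mol, is higher than that for the trifluoromethyl member, 9.1 kcal/mol. On the size of the gap, the blind forecast of 2.0 kcal/mol for the gap by which the trifluoromethyl member would lie below the other, both barriers taken in electronic energy above the separated molecules at ωB97M-V/def2-TZVP//B3LYP-D3(BJ)/def2-SVP in the gas phase, came out 1.3 kcal/mol too small, which counts as a hit. Going from one member to the other in the calculation, the barrier in electronic energy above the separated molecules at ωB97M-V/def2-TZVP//B3LYP-D3(BJ)/def2-SVP in the gas phase of the trifluoromethyl member lies 3.3 kcal/mol below that of the hydrogen member.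

We turn to the two transition states, and first we fix our terms: the charges are IAO charges and the bond orders are of Wiberg's kind, in the IAO basis, at B3LYP-D3(BJ)/def2-SVP. How far has each new bond come, and what do C3 and C1 carry? Setting the two members side by side, the two members are about the same in the share of its change in bond order that C5-C3 has made, the share of its change in bond order that O2-C1 has made, the charge on C3 and the charge on C1, all at the transition state.

We go next to C5, the atom that carries the group. At this atom, the charge on C5 at the transition state of the trifluoromethyl member, -0.03 e, is more positive than that at the transition state of the hydrogen member, -0.12 e. The other end of the dipole is O2, the atom that forms the bond to C1. Here the hydrogen member shows a charge of -0.33 e on O2 at the transition state of the hydrogen member, and the trifluoromethyl member shows a charge of -0.31 e on O2 at the transition state of the trifluoromethyl member.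

Where do these saddle points stand on the path? For both we can write it down: the transition state is early in both members. And where does the step end? At the product side, the reaction energy in electronic energy between the separate, relaxed molecules of the two sides at ωB97M-V/def2-TZVP//B3LYP-D3(BJ)/def2-SVP in the gas phase for the hydrogen member, -51.8 kcal/mol, is higher than that for the trifluoromethyl member, -59.7 kcal/mol.

A final pair of barriers goes on the board: the barrier in electronic energy above the separated molecules at B3LYP-D3(BJ)/def2-SVP in the gas phase for the trifluoromethyl member, 3.6 kcal/mol, is lower than that for the hydrogen member, 7.1 kcal/mol.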